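At the reactant end of the path two species stand side by side: the thiolate `C[S-:2]`, whose sulfur S2 bears a formal negative charge and one methyl group, and the benzylic bromide `N#Cc1ccc([CH2:1][Br:8])cc1`, in which the methylene carbon C1 is joined to Br8 and to a benzene ring that carries a cyano group at the para position. The labelled equation is `C[S-:2].N#Cc1ccc([CH2:1][Br:8])cc1>>C[S:2][CH2:1]c1ccc(C#N)cc1.[Br-:8]`. Reading the products against the reactants, the thioether `C[S:2][CH2:1]c1ccc(C#N)cc1` contains a sulfur-carbon link that the starting materials lack, and bromide `[Br-:8]` has left with the negative charge. Two bonds are therefore involved: S2-C1 forms and C1-Br8 breaks. The ring, the cyano group and the methyl group on sulfur are drawn alike on both sides of the arrow.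

Several things are open. Does the exchange at C1 pass through an intermediate, or is there a single passage? Where along the path does the transition state lie? How high is the barrier? How far have the two bonds come at chosen places on the way?

To follow the bonds, a measure is needed: the charges are IAO charges and the bond orders are of Wiberg's kind, in the IAO basis. For the energies, the level is B3LYP-D3(BJ)/ma-def2-SVP (with p functions on hydrogen) in a conductor-like polarizable continuum model of acetonitrile and the energies are given in electronic energy, unless something else is named; a barrier is counted from the complex of the two partners; the geometries were optimised in that medium too. As to the form of the profile, the path runs in one stage.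

The place to look at near the reactant end is C1, with the sulfur on one side and the bromine still attached: at 2% of the stretch of the path in which the bonds change the electronic energy at B3LYP-D3(BJ)/ma-def2-SVP (with p functions on hydrogen) in a conductor-like polarizable continuum model of acetonitrile is 0.6 kcal/mol above the complex of the two partners, with S2-C1 at 3.24 Å (bond order 0.06), C1-Br8 at 2.05 Å (0.86).

The next thing to ask about is the top of the profile. In the calculation, the transition state lies at 36% of the stretch of the path in which the bonds change, and judged by how far the bond changes have come, the transition state is early. The atoms around C1 at this place are described as follows: at 36% of the stretch of the path in which the bonds change the electronic energy at B3LYP-D3(BJ)/ma-def2-SVP (with p functions on hydrogen) in a conductor-like polarizable continuum model of acetonitrile is 2.3 kcal/mol above the complex of the two partners, with S2-C1 at 2.86 Å (bond order 0.22), C1-Br8 at 2.29 Å (0.60).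

The progress of each bond can also be located singly along the stretch. For the new bond, S2-C1 is half changed at 57% of the stretch of the path in which the bonds change. For the bond to the leaving group, C1-Br8 is half changed at 45% of that stretch.

Beyond the top, attention turns to the product side, where the question is what remains of the link between carbon and bromine and what the sulfur has built up: at 73% of the stretch of the path in which the bonds change the electronic energy at B3LYP-D3(BJ)/ma-def2-SVP (with p functions on hydrogen) in a conductor-like polarizable continuum model of acetonitrile is 9.8 kcal/mol below the complex of the two partners, with S2-C1 at 2.36 Å (bond order 0.70), C1-Br8 at 2.76 Å (0.12).

What remains is the height of the barrier itself. The optimised structures yield a barrier of 2.3 kcal/mol in electronic energy above the complex of the two partners at B3LYP-D3(BJ)/ma-def2-SVP (with p functions on hydrogen) in a conductor-like polarizable continuum model of acetonitrile. A single-point energy on the same geometries gives a barrier of 7.4 kcal/mol in electronic energy above the complex of the two partners at ωB97M-V/def2-TZVP//B3LYP-D3(BJ)/ma-def2-SVP (with p functions on hydrogen) in a conductor-like polarizable continuum model of acetonitrile.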